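`CC/[CH:7]=[O+:4]/[BH3-:5]`

Start with the left-hand structure. C7 carries an ethyl group and one hydrogen, and it is double-bonded to O4. O4 has a formal positive charge and also holds B5. B5 has a formal negative charge and three hydrogens, one of them H5. The step is drawn as `CC/[CH:7]=[O+:4]/[BH3-:5]>>CC[CH2:7][O:4][BH2:5]`. The step drawn here, read from left to right, is a hydride shift from boron to carbon in the Lewis adduct of a borane and a carbonyl compound. Reading across, H5-C7 forms, B5-H5 breaks and C7-O4 drops to a single bond. On the right, O4 links C7 and B5, and both formal charges are gone. B5 keeps two hydrogens, and C7 now has two.

The forecaster pictured the hydride moving through a ring of boron, hydrogen, carbon and oxygen. It expected a poor angle of approach at C7, and that should cost energy. The forecaster reasoned that the mildly donating ethyl group should raise the barrier slightly. It expected the hydridic boron hydrogens and the strongly activated carbonyl to keep the transfer easy. The forecaster argued that a boron-hydrogen bond and a carbon-oxygen pi bond would be traded for a carbon-hydrogen bond and a strong boron-oxygen bond. It concluded that ending the charge separation should make the step exothermic.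

Before any energy, fix the convention: barriers are counted from the reactant at its lowest located minimum; unless something else is named they are given in electronic energy, in the gas phase, at ωB97M-V/def2-TZVP//B3LYP-D3(BJ)/def2-SVP. The calculation puts this hydride shift at a barrier of 14.9 kcal/mol in electronic energy above the reactant at its lowest located minimum at ωB97M-V/def2-TZVP//B3LYP-D3(BJ)/def2-SVP in the gas phase. The blind forecast of 12.0 kcal/mol for the barrier in electronic energy above the reactant at its lowest located minimum at ωB97M-V/def2-TZVP//B3LYP-D3(BJ)/def2-SVP in the gas phase came out 2.9 kcal/mol too low.

From where is the climb counted? A second starting point is the end of the path itself, which gives a barrier of 13.7 kcal/mol in electronic energy above the minimum at the reactant end of the path at ωB97M-V/def2-TZVP//B3LYP-D3(BJ)/def2-SVP in the gas phase.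

Now the level of theory, since one saddle point can carry several numbers. On the geometries optimised at B3LYP-D3(BJ)/def2-SVP, the saddle point's and those of the minima on both sides, the barrier in electronic energy above the reactant at its lowest located minimum in the gas phase comes to 16.8 kcal/mol at B3LYP-D3(BJ)/def2-SVP, 16.5 kcal/mol at B3LYP/6-31G(d), 15.2 kcal/mol at M06-2X/def2-TZVP, 16.4 kcal/mol at ωB97X-D/def2-SVP and 14.9 kcal/mol at ωB97M-V/def2-TZVP. Next, go through the shifts against the level that produced the geometries, one at a time. To begin, set against B3LYP-D3(BJ)/def2-SVP, B3LYP/6-31G(d)//B3LYP-D3(BJ)/def2-SVP moves the barrier, counted from the reactant at its lowest located minimum, by 0.3 kcal/mol, which counts as about the same, both in electronic energy in the gas phase. Beside that, set against B3LYP-D3(BJ)/def2-SVP, ωB97X-D/def2-SVP//B3LYP-D3(BJ)/def2-SVP moves the barrier, counted from the reactant at its lowest located minimum, by 0.4 kcal/mol, which counts as about the same, both in electronic energy in the gas phase. Then, set against B3LYP-D3(BJ)/def2-SVP, M06-2X/def2-TZVP//B3LYP-D3(BJ)/def2-SVP lowers the barrier, counted from the reactant at its lowest located minimum, by 1.6 kcal/mol, both in electronic energy in the gas phase.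

Last question for these notes: where does the step lead? The step has a reaction energy in electronic energy between the minima at the two ends of the path at B3LYP-D3(BJ)/def2-SVP in the gas phase that comes to -37.7 kcal/mol. It also has a reaction energy in electronic energy between the minima at the two ends of the path at ωB97M-V/def2-TZVP//B3LYP-D3(BJ)/def2-SVP in the gas phase that comes to -37.9 kcal/mol. The calculation adds a reaction energy in electronic energy between the separate, relaxed molecules of the two sides at ωB97M-V/def2-TZVP//B3LYP-D3(BJ)/def2-SVP in the gas phase that comes to -37.1 kcal/mol. The blind forecast of -35.0 kcal/mol for the reaction energy in electronic energy between the separate, relaxed molecules of the two sides at ωB97M-V/def2-TZVP//B3LYP-D3(BJ)/def2-SVP in the gas phase came out 2.1 kcal/mol too high.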